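Which bonds change between the labelled atoms in `c1cc([C:5]([CH:4]=[C:9]=[O:8])=[O:10])ccn1.C[C:3]#[C:1]C>>C[c:3]1[o:10][c:5](-c2ccncc2)[cH:4][c:9](=[O:8])[c:1]1C`, and what barrier does this step have in two kinds of calculation?

In `c1cc([C:5]([CH:4]=[C:9]=[O:8])=[O:10])ccn1` the carbon C5 carries the ketone oxygen O10 and a pyridine ring, attached through the ring carbon para to the nitrogen. Its neighbour C4 carries one hydrogen and is linked to the ketene carbon C9, which bears O8 and no other group. In `C[C:3]#[C:1]C` the alkyne carbons C3 and C1 each carry one methyl group, so the alkyne has the same substituent at both ends.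

The step drawn here, read from left to right, is a [4+2] cycloaddition of an alpha-oxoketene with an alkyne to a 4H-pyran-4-one.

The four-atom unit of the ketene molecule runs O10, C5, C4, C9, and the two-atom unit of the alkyne is C3 and C1. Two bonds form: O10-C3 joins the ketone oxygen to one alkyne carbon, and C9-C1 joins the ketene carbon to the other. No bond breaks. Within the four-atom unit, O10-C5 drops to a single bond, C5-C4 rises to a double bond, and C4-C9, the carbon-carbon double bond of the ketene, drops to a single bond. In the alkyne, C3-C1 drops from a triple to a double bond. C9 is drawn with a double bond to O8 on both sides of the arrow, in a ketene on the left and a ketone on the right.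

What is new in `C[c:3]1[o:10][c:5](-c2ccncc2)[cH:4][c:9](=[O:8])[c:1]1C` is a six-membered ring of one oxygen and five carbons. In it, C3 bears its methyl group next to the ring oxygen O10, and C1 bears its methyl group next to the carbonyl carbon C9. The pyridine ring stays on C5, and the hydrogen stays on C4.

Both barriers are electronic energies in the gas phase, counted from the separated molecules, on geometries from B3LYP-D3(BJ)/def2-SVP. Between B3LYP/def2-SVP and B3LYP-D3(BJ)/def2-SVP this step's barrier moves by -6.8 kcal/mol: from 19.4 kcal/mol to 12.6 kcal/mol. Among the 127 steps of its class computed alike the median move is -6.0 kcal/mol; between -6.9 kcal/mol and -5.2 kcal/mol lie eight of ten: this step lies inside that span. A next step of this class computed alike: its barrier at B3LYP/def2-SVP plus the class's median, give or take 0.9 kcal/mol, is what to expect at B3LYP-D3(BJ)/def2-SVP: it held in eight of ten or more of these steps. This step's own sum, 13.4 kcal/mol, misses its barrier at B3LYP-D3(BJ)/def2-SVP by 0.8 kcal/mol: within the allowance; taken as it is, the barrier at B3LYP/def2-SVP misses that at B3LYP-D3(BJ)/def2-SVP by 6.8 kcal/mol; this step is one of the 127 steps counted. With the geometries unchanged, a better level, ωB97M-V/def2-TZVP, gives this step a barrier of 20.2 kcal/mol.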